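`[H]/N=[C:3](\C)[CH:1](C)[C:5](N)=[O:8]`

What has to change for this step to happen? C3-O8 forms and C1-C3 breaks. The reaction, with labels on the reacting atoms, is `[H]/N=[C:3](\C)[CH:1](C)[C:5](N)=[O:8]>>[H]/N=[C:3](\C)[O:8]/[C:5](N)=[CH:1]\C`.

Read the reactant `[H]/N=[C:3](\C)[CH:1](C)[C:5](N)=[O:8]` as drawn. C1 carries a methyl group and holds two carbon neighbours that matter here: the imine carbon C3 and the amide carbon C5. O8 is the carbonyl oxygen on C5. In the product `[H]/N=[C:3](\C)[O:8]/[C:5](N)=[CH:1]\C` the imine carbon has left C1 and is attached to O8. The whole imine unit is thus handed from carbon to oxygen across the amide carbon. The drawn structures show two further changes: C5-O8 drops to a single bond, and C1-C5 rises to a double bond.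

What shape must the saddle point take? At the saddle point the reacting atoms C1, C3, O8 and C5 form a ring of four atoms.

So much can be read from the structures. How high is the climb over such a ring, and where does the product lie against the reactant? Before any energy is named, its meaning must be fixed: energies are given in electronic energy at B3LYP-D3(BJ)/def2-SVP in the gas phase, unless something else is named, and a barrier is counted from the minimum at the reactant end of the path.

The saddle point and the minima on both sides were optimised at B3LYP-D3(BJ)/def2-SVP. For the climb the calculation finds a barrier of 69.7 kcal/mol in electronic energy above the minimum at the reactant end of the path at B3LYP-D3(BJ)/def2-SVP in the gas phase. Between the two ends of the path there is a 28.4 kcal/mol reaction energy in electronic energy between the minima at the two ends of the path at B3LYP-D3(BJ)/def2-SVP in the gas phase.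

A sceptic now asks what these numbers owe to the level chosen. What is obtained with the dispersion correction left out, on the same structures? The single points yield a barrier of 69.4 kcal/mol in electronic energy above the minimum at the reactant end of the path at B3LYP/def2-SVP//B3LYP-D3(BJ)/def2-SVP in the gas phase. Set against the geometry's own level, in electronic energy in the gas phase, the change from B3LYP-D3(BJ)/def2-SVP to B3LYP/def2-SVP//B3LYP-D3(BJ)/def2-SVP moves the barrier, counted from the minimum at the reactant end of the path, by 0.3 kcal/mol, which counts as about the same. The ends of the path are then separated by a 28.0 kcal/mol reaction energy in electronic energy between the minima at the two ends of the path at B3LYP/def2-SVP//B3LYP-D3(BJ)/def2-SVP in the gas phase.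

And what comes of the remaining level, again as single points on those structures? Here the computed climb is a barrier of 71.3 kcal/mol in electronic energy above the minimum at the reactant end of the path at M06-2X/def2-TZVP//B3LYP-D3(BJ)/def2-SVP in the gas phase. For the ends of the path this means a 26.0 kcal/mol reaction energy in electronic energy between the minima at the two ends of the path at M06-2X/def2-TZVP//B3LYP-D3(BJ)/def2-SVP in the gas phase. As for the barrier against the geometry's own level, in electronic energy in the gas phase, the change from B3LYP-D3(BJ)/def2-SVP to M06-2X/def2-TZVP//B3LYP-D3(BJ)/def2-SVP raises the barrier, counted from the minimum at the reactant end of the path, by 1.6 kcal/mol.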